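The reaction as drawn is `[H]/[N:8]=[C:5](\C)C(=C)[C:1](=O)[CH3:3]>>C=C1[C:1](=O)[NH:8][C:5]1(C)[CH3:3]`. At first sight the forecaster reasoned that two events would run at once: N8 would attack the carbonyl carbon C1, and the methyl group C3 would shift from C1 to the imine carbon C5. In the reactant, C1 and C5 are both bonded to the carbon that bears the methylene group, N8 carries a hydrogen and is double-bonded to C5, and C5 carries a methyl group of its own. The migrating carbon was thought to bridge this three-carbon unit, with partial bonds to both C1 and C5. The forecaster argued that an alkyl group would be a poor migrating group, because a saturated carbon would have no lone pair or pi system to support a bridged three-center arrangement. It reasoned that one sigma bond would have to span two centers, and that this alone would make the step expensive. The four-membered ring should add to the cost, since the nitrogen would have to approach C1 along an awkward trajectory. The forecaster also expected a price for the exocyclic double bond beside the new amide and for a quaternary C5. Some help might come from the nitrogen, which could push electron density into the carbonyl as the methyl group departed. The forecaster concluded that this coupling would make a concerted path possible but would leave it costly. The barrier was expected to lie in the region of thermally forbidden concerted rearrangements. At the saddle point C3 should stand roughly midway between its two carbon partners. The C3-C1 bond should be stretched beyond a normal single bond yet still interacting, and the C1-N8 distance should lie between a nonbonded contact and an amide bond. The forecaster inferred from these features that the transition state would stand centrally along the path.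

The drawing itself fixes what has to change: C3-C5 and C1-N8 form, C3-C1 breaks, and C5-N8 drops to a single bond. The ring of the product holds four atoms, namely C1, N8, C5 and the carbon that bears the methylene group. How much does this reorganisation cost? The level is ωB97M-V/def2-TZVP//B3LYP-D3(BJ)/def2-SVP in the gas phase and the energies are given in electronic energy, unless something else is named; a barrier is counted from the minimum at the reactant end of the path. The two ends of the step are separated by a -5.7 kcal/mol reaction energy in electronic energy between the minima at the two ends of the path at ωB97M-V/def2-TZVP//B3LYP-D3(BJ)/def2-SVP in the gas phase. For the climb itself the calculation yields a barrier in electronic energy above the minimum at the reactant end of the path at ωB97M-V/def2-TZVP//B3LYP-D3(BJ)/def2-SVP in the gas phase that comes to 96.2 kcal/mol. The blind forecast of 58.0 kcal/mol for the barrier in electronic energy above the minimum at the reactant end of the path at ωB97M-V/def2-TZVP//B3LYP-D3(BJ)/def2-SVP in the gas phase was 38.2 kcal/mol too low.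

The geometry of the saddle point comes next, beginning with the bond that ties the methyl group to the carbonyl carbon. The optimised structures have a C3-C1 distance of 1.51 Å at the reactant end of the path and a C3-C1 distance of 2.32 Å at the transition state. The forecast of 2.15 Å for C3-C1 was 0.17 Å too short. The ring bond to nitrogen is the next distance to ask about. C1-N8 comes to a C1-N8 distance of 1.38 Å at the product end of the path, and the transition state has a C1-N8 distance of 1.65 Å at the transition state. The forecast of 1.95 Å for C1-N8 was 0.30 Å too long. The remaining pair of distances belongs to the bond that the methyl group makes with its new partner, C3-C5, which shows a C3-C5 distance of 2.55 Å and a C3-C5 distance of 1.53 Å at the product end of the path.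

What does the saddle point look like in terms of electrons and bond change? The charges are IAO charges and the bond orders are of Wiberg's kind, in the IAO basis, at B3LYP-D3(BJ)/def2-SVP. The transition state carries C1-N8 with a bond order of 0.68 at the transition state, C3-C1 with a bond order of 0.25 and C3-C5 with a bond order of 0.15. Beside these stands C5-N8 with a bond order of 1.45. The migrating carbon C3 has a charge of -0.44 e on C3 at the reactant end of the path and a charge of -0.60 e on C3 at the transition state. Its destination C5 has a charge of 0.18 e on C5 at the reactant end of the path and a charge of 0.29 e on C5 at the transition state. How far has each bond travelled? C3-C1 has covered 76% of the way to its product bond order. For the ring bond, C1-N8 has covered 58% of the way to its product bond order. For the bond to the incoming methyl group, C3-C5 has covered 14% of the way to its product bond order. C3-C1 is further along than C3-C5 at the transition state, and at the transition state, C1-N8 is further along than C3-C5. Along the path C3-C1 changes before C3-C5. The path runs in one stage, with a synchronicity of 0.65 at the transition state. On average the three forming and breaking bonds stand at 50% of their change in bond order at the transition state. The blind forecast that the transition state would be central holds: this is a central transition state.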